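As drawn in `CC[C:3](C(=O)OC)=[N+:9]=[N-:5].N#C[C:2](C#N)=[CH2:4]>>CC[C@:3]1(C(=O)OC)[N:9]=[N:5][CH2:4][C:2]1(C#N)C#N`, the carbon end of the diazo compound, C3, carries an ethyl group and a methyl ester group beside its double bond to N9. N9 bears the formal positive charge and is linked to the terminal nitrogen N5, which bears the formal negative charge. The second molecule is an alkene with unequal ends: C4 is a methylene carbon, and C2, at the other end of the double bond, carries two cyano groups. The reacting atoms stand at the ends of each partner, C3 and N5 in the diazo compound, C2 and C4 in the alkene. C3-C2 forms between the two substituted carbons, and N5-C4 forms between the terminal nitrogen and the methylene carbon. C3-N9 drops to a single bond, and C2-C4 drops to a single bond. The product holds a new ring of five atoms, made up of C3, N9, N5, C4 and C2, and the formal charges on N9 and N5 are gone. C3 and C2 each now have four neighbours of carbon or nitrogen, and C3 is a stereocentre, drawn with one configuration.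

30 reactions that we have computed ourselves make up a card (a summary in numbers, counted over reactions of one class) of this reaction's class: each is, as drawn, a 1,3-dipolar cycloaddition of a diazo compound to an alkene; these reactions all pair a diazo compound with 1,1-dicyanoethene, N-allylmaleimide, or a monosubstituted or 1,1-disubstituted alkene; where a reaction has more than one path, the card counts the one that bonds the substituted carbon of the alkene to the carbon end of the dipole. The level is ωB97M-V/def2-TZVP//B3LYP-D3(BJ)/def2-SVP in the gas phase, the energies are electronic, and a barrier counts from the separated molecules. Eight of ten barriers of the card lie between 9.1 kcal/mol and 20.5 kcal/mol; the median is 14.1 kcal/mol. With each member left out in turn, the median of the others misses its barrier by 3.9 kcal/mol on the mean and comes within two kcal/mol for 30% of them. Without this reaction in the count the card's median, its estimate, is 14.2 kcal/mol. The calculation on this reaction itself puts the barrier at 9.8 kcal/mol. This reaction's barrier falls inside the span of eight of ten of the card's barriers. At 4.4 kcal/mol too high, the estimate's miss is about as large as the card's mean error of 3.9 kcal/mol. At the saddle point, for C3-C2 eight of ten of the card's reactions have 2.26 Å to 2.42 Å, the card estimates 2.32 Å, and the calculation gives 2.49 Å; for N5-C4 eight of ten of the card's reactions have 1.92 Å to 2.17 Å, the card estimates 2.10 Å, and the calculation gives 1.85 Å.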